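`CCCCSc1sc(-c2cc[nH]n2)c2c1[C:4](=[O:5])CC(C)(C)C2.[RuH:3]<-1<-2<-3<-4<-5<-6(<-[cH]7[c]5([cH]1[cH]2[c]4(C)[cH]73)C(C)C)[O]CC[NH:1]6C`

On Ru3 sit the hydride H3 and the nitrogen N1, which bears the proton H1, and that pair answers your question about what becomes of the ketone C4-O5. Here is the step: `CCCCSc1sc(-c2cc[nH]n2)c2c1[C:4](=[O:5])CC(C)(C)C2.[RuH:3]<-1<-2<-3<-4<-5<-6(<-[cH]7[c]5([cH]1[cH]2[c]4(C)[cH]73)C(C)C)[O]CC[NH:1]6C>>CCCCSc1sc(-c2cc[nH]n2)c2c1[C@H:4]([OH:5])CC(C)(C)C2.[Ru:3]1<-2<-3<-4<-5<-6(<-[cH]7[c]6([cH]2[cH]3[c]5([cH]74)C(C)C)C)[O]CC[N:1]1C`

What happens here is the reduction of a carbonyl group by a ruthenium hydride and the amine bound beside it. The ketone lies in a ring fused to a thiophene, and that thiophene also carries a butylthio group and a pyrazole. In the starting complex Ru3 holds cymene and an amino alkoxide. The ring ligand bears a methyl group and an isopropyl group, and a chain of two carbons joins the alkoxide oxygen to N1, which also bears a methyl group. Energies and structures were taken from OrbMol v2, a neural network potential. As drawn, C4-H3 and O5-H1 form while Ru3-H3 and N1-H1 break.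

The drawing leaves three questions open. Are the partners apart at the ends of the step? Which ring meets which? Do the hydride and the proton travel in one motion?

The reactant form pairs the ketone with the hydride complex. At the start and at the end the two molecules lie together as one complex, and the aromatic ring on C4 faces the ring ligand of Ru3, and the opposite arrangement was not computed. No bond lengths are given for the start and the end, as too few were checked.

Now take the saddle point, starting with the moving atoms. At the saddle point the hydride lies nearer to carbon than to the metal but still bridges both, and the proton is on the move. C4-H3 reads 1.19 Å at the saddle point, and Ru3-H3 is 1.97 Å at the saddle. N1-H1 measures 1.18 Å in the transition state, and at the saddle point O5-H1 reads 1.32 Å. Around them stand the old carbonyl and the metal with its nitrogen. O5-C4 is 1.34 Å at the saddle point, and at the transition state Ru3-N1 stands at 2.11 Å. The angle Ru3-H3-C4 measures 154° at the saddle point, and the angle N1-H1-O5 measures 168° in the transition structure. A stop on the way, at an ion pair in which only the hydride has moved, is not ruled out by this method, and it would mean a second saddle point.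

In the product form the ketone has become an alcohol, and N1 on Ru3 has lost its hydrogen.

Now the energies. OrbMol v2 imitates ωB97M-V/def2-TZVPD, and a small network trained at this level on similar steps corrected its electronic energies. Zero-point energy is missing from the electronic energies, while a hydrogen moves in this step. Gas-phase electronic energy is meant, counted from the first minimum. The step takes a climb of 21.3 kcal/mol to the saddle point. The barrier starts from one arrangement and conformer of the partners, and a lower one may exist. The second minimum sits 6.5 kcal/mol above the first, and the alcohol complex faces a barrier of 14.8 kcal/mol for the way back.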